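How high is the barrier for the step on our board, `Oc1c([C@@:1]2([O:7][C:2](=[O:3])C)CC[C@H](O)C[CH2:9]2)c[nH]c(c1C(=O)/C=C/C=C/C=C/[C@H](CO)CC)=O>>OC[C@@H](/C=C/C=C/C=C/C(=O)c1c([nH]cc([C:1]2=[CH:9]C[C@H](CC2)O)c1O)=O)CC.C[C:2]([OH:3])=[O:7]`?

The reaction is a loss of acetic acid from an acetate.

Let us read the drawing slowly. On the left we have a six-membered carbon ring. C1 is a ring carbon with no hydrogen: it bears the pyridone ring, its two ring neighbours and the acetate oxygen O7. O7 is bonded to the acyl carbon C2, and C2 carries the carbonyl oxygen O3 and a methyl group. Next to C1 in the ring stands C9, a methylene carbon, and one of its two hydrogens is H9. None of the reacting atoms bears the ring hydroxyl group or the long side chain.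

Now we count. One bond forms, O3-H9. Two bonds break, C1-O7 and C9-H9. In the drawn structures C2-O3 becomes a single bond, O7-C2 becomes a double bond, and C1-C9 becomes a double bond. The acetate group thus supplies both the oxygen that leaves C1 and the oxygen that receives H9, and only one molecule stands on the left of the arrow.

So we have questions for the saddle point. How stretched are C1-O7 and C9-H9 there? How close is O3 to H9? How much of each bond do we find?

We begin with the reactant, where we read C1-O7 measuring 1.46 Å at the reactant end and C9-H9 measuring 1.09 Å at the start of the path. The saddle point shows an O3-H9 separation of 1.51 Å and C1-O7 at 2.42 Å and C9-H9 at 1.20 Å. Acetic acid on the product side has O3-H9 of length 0.98 Å at the product end.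

For the bonding itself, the bond orders are Wiberg's, computed with GFN2-xTB. The saddle point carries a bond order of 0.10 for C1-O7 at the saddle point, a bond order of 0.60 for C9-H9 and a bond order of 0.22 for O3-H9. Within the acetate group we find a bond order of 1.38 for C2-O3 and a bond order of 1.55 for O7-C2. The ring bond shows a bond order of 1.28 for C1-C9.

That brings us back to our opening question.

OrbMol v2 (a neural network potential) yielded the geometries and energies. The potential imitates ωB97M-V in def2-TZVPD. Every electronic energy includes a correction from a small network trained on like steps at the potential's target DFT level.

Barriers start from the path's first minimum, in gas-phase free energy (1 atm, 298 K, low modes treated after Grimme).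

The step has an activation barrier of 39.0 kcal/mol. The path was traced from a single starting conformer.

And where does the step end? The computation yields a 3.5 kcal/mol reaction energy between the minima at either end, with the products still together as one complex. The thermal terms were taken from the potential without the correction.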